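`CC(=O)OC[C:3](=[O:4])[CH:8]=[C:2]=[O:5].C1C[C:7](=[O:6])C1>>CC(=O)OC[C:3]1=[CH:8][C:2](=[O:5])[O:6][C:7]2(CCC2)[O:4]1`

`Clc1ccc([C:3]([CH:8]=[C:2]=[O:5])=[O:4])cc1.C1C[C:7](=[O:6])C1>>Clc1ccc([C:3]2=[CH:8][C:2](=[O:5])[O:6][C:7]3(CCC3)[O:4]2)cc1`

Taken from left to right as drawn, the one reaction is a [4+2] cycloaddition of an alpha-oxoketene with a carbonyl compound to a 1,3-dioxin-4-one and so is the other.

One swap between the two: the group on C3 is acetoxymethyl in the acetoxymethyl member and 4-chlorophenyl in the 4-chlorophenyl member. Left-hand side, both members: two molecules. One is the alpha-oxoketene, with C3 double-bonded to O4 and singly bonded to C8, C8 double-bonded to C2, and C2 double-bonded to O5. The other is cyclobutanone, its carbonyl being C7 double-bonded to O6. Right-hand side: one molecule, with a ring running O4, C3, C8, C2, O6, C7, and C7 also belongs to the cyclobutane ring.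

Two bonds form, O4-C7 and C2-O6, and they close that ring. O4-C3 drops to a single bond, C8-C2 drops to a single bond, and C7-O6 drops to a single bond. C3-C8 rises to a double bond.

The varied group sits directly on C3, an atom whose bonds change: on the left C3 is the ketone carbon, on the right a ring carbon bonded to O4. In the acetoxymethyl member a methylene carbon touches C3, and the acetoxy part lies beyond it, further off. In the 4-chlorophenyl member a benzene ring carbon touches C3, and the chlorine stands further off, at the para position.

What is compared throughout is the reaction energy at B3LYP-D3(BJ)/def2-SVP in the gas phase; the structures of reactants and products were optimised once, at B3LYP-D3(BJ)/def2-SVP, and their harmonic frequencies come from that level too; two reaction energies within 1.0 kcal/mol of each other are too close to call; otherwise the more negative one is named as the lower; right-hand side less left-hand side, taken between the separate, relaxed molecules of the two sides: that is either member's reaction energy; each free energy is that of ideal gases at 1 atm and 298.15 K; two molecules end as one in both reactions: translation and rotation are given up for vibration, a loss of entropy that the free energy counts and the electronic energy does not.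

The reaction energies in electronic energy are -28.4 kcal/mol (the acetoxymethyl member) and -30.7 kcal/mol (the 4-chlorophenyl member); the 4-chlorophenyl member's reaction energy is the lower of the two, by 2.3 kcal/mol.

The acetoxymethyl member has a reaction energy of -7.4 kcal/mol in free energy, the 4-chlorophenyl member one of -10.4 kcal/mol: the 4-chlorophenyl member is lower in reaction energy by 3.0 kcal/mol.

The 4-chlorophenyl member's reaction energy less the acetoxymethyl member's equals the energy of an exchange on paper, in which the 4-chlorophenyl member's reaction runs forwards and the acetoxymethyl member's backwards.

The step from electronic energy to free energy changes the reaction energy of the acetoxymethyl member by +21.0 kcal/mol and that of the 4-chlorophenyl member by +20.3 kcal/mol; the difference was -2.3 kcal/mol and becomes -3.0 kcal/mol: a change of 0.7 kcal/mol.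

From 468 reactions of this class 824 pairs were formed and counted: the median shift of a reaction energy is 19.7 kcal/mol in size, the median change of a difference 0.4 kcal/mol; eight in ten differences change by 0.8 kcal/mol or less; a lower member is named in electronic energy in 551 pairs; in free energy that member stays lower in 498, gives way in 3, and the call is too close in 50; that count includes this pair.

On a further pair from this class, estimate the difference in free energy by the one in electronic energy; eight times out of ten the two lie within 0.8 kcal/mol; the ranking is kept in 498 of 551 ranked pairs; single reaction energies are shifted at least twice as much, 19.7 kcal/mol against 0.4 kcal/mol in the median; the 0.8 kcal/mol reflects how the differences scatter, not how accurate the harmonic treatment is.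

Held against that rule, this pair's difference changes by 0.7 kcal/mol, within the rule's 0.8 kcal/mol; and the 4-chlorophenyl member keeps the lower reaction energy from electronic energy to free energy.

How often such an estimate holds was counted on some computed cases of the class; for further cases it may hold less often.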